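The diene `[CH2:3]=[CH:8]/[CH:6]=[CH:1]/Br` carries a bromine on C1, while its other end, C3, is a plain methylene group. In `N#C/[CH:4]=[CH:7]/C#N` both alkene carbons, C4 and C7, bear a cyano group, and the two groups are drawn trans.

Which bonds must change? C3-C4 forms and C1-C7 forms, so a ring of six carbons closes in `N#C[C@H:7]1[C@H:1](Br)[CH:6]=[CH:8][CH2:3][C@@H:4]1C#N`. C3-C8 drops to a single bond, C6-C1 drops to a single bond, and C4-C7 drops to a single bond. C8-C6 rises to a double bond.

How high would one place the barrier from the structures alone? The forecaster reasoned that the two cyano groups make the alkene a good partner for the filled orbital of the diene. It reasoned that the bromine should change the diene's electronic character only slightly. The forecaster expected an extra cost for turning the diene into its reactive form and for joining the two substituted carbons. For the reaction energy the forecaster thought of two pi bonds traded for two sigma bonds, and it expected some loss from the broken conjugation between the cyano groups and the alkene.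

What convention do the energies carry? In this text what follows is electronic energy at ωB97M-V/def2-TZVP on geometries from B3LYP-D3(BJ)/def2-SVP in the gas phase wherever nothing else is named, with each barrier counted from the separated molecules.

How high is the saddle point on that footing? The calculation gives a barrier in electronic energy above the separated molecules at ωB97M-V/def2-TZVP//B3LYP-D3(BJ)/def2-SVP in the gas phase that comes to 16.9 kcal/mol. The blind forecast of 18.0 kcal/mol for the barrier in electronic energy above the separated molecules at ωB97M-V/def2-TZVP//B3LYP-D3(BJ)/def2-SVP in the gas phase lies 1.1 kcal/mol over the calculated value and counts as a hit.

What does the ring closure release? The two sides are linked by a -46.3 kcal/mol reaction energy in electronic energy between the separate, relaxed molecules of the two sides at ωB97M-V/def2-TZVP//B3LYP-D3(BJ)/def2-SVP in the gas phase. On this second quantity, the blind forecast of -38.0 kcal/mol for the reaction energy in electronic energy between the separate, relaxed molecules of the two sides at ωB97M-V/def2-TZVP//B3LYP-D3(BJ)/def2-SVP in the gas phase lies 8.3 kcal/mol over the calculated value.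

From where else can the climb be counted? The two partners form a complex on the way to the saddle point, and from it the same saddle point has a barrier in electronic energy above the complex of the two partners at ωB97M-V/def2-TZVP//B3LYP-D3(BJ)/def2-SVP in the gas phase that comes to 19.6 kcal/mol. At the level of the geometries, counted from the complex of the two partners the barrier in electronic energy at B3LYP-D3(BJ)/def2-SVP in the gas phase is 4.0 kcal/mol higher than counted from the separated molecules. The depth of the complex is no sharp number here: in a double-zeta basis close partners borrow each other's basis functions, and that lowers both the complex and the transition state by a few kcal/mol against the separated molecules.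

What do other levels make of the same geometries? Side by side, the barrier in electronic energy above the separated molecules in the gas phase, always with the saddle point and the minima on both sides as optimised at B3LYP-D3(BJ)/def2-SVP, comes to 11.1 kcal/mol at B3LYP-D3(BJ)/def2-SVP, 21.9 kcal/mol at B3LYP/6-31G(d), 10.7 kcal/mol at B3LYP-D3(BJ)/6-31G(d), 18.4 kcal/mol at ωB97X-D/def2-TZVP and 16.9 kcal/mol at ωB97M-V/def2-TZVP.

What does a surrounding medium do? For the polar case, going from the gas phase to the SMD (solvation model based on density) continuum model of acetonitrile at B3LYP-D3(BJ)/def2-SVP, in electronic energy, moves the barrier, counted from the separated molecules, by 0.8 kcal/mol, which counts as about the same. For the other solvent, going from the gas phase to the SMD (solvation model based on density) continuum model of toluene at B3LYP-D3(BJ)/def2-SVP, in electronic energy, moves the barrier, counted from the separated molecules, by 0.4 kcal/mol, which counts as about the same.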